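`O=[C:1]=[CH:9]Cl.Fc1cc(F)cc([CH:4]=[O:7])c1>>O=[C:1]1[C@@H:9](Cl)[C@@H:4](c2cc(F)cc(F)c2)[O:7]1`

`O=[C:1]=[CH:9]Cl.COc1ccccc1[CH:4]=[O:7]>>COc1ccccc1[C@H:4]1[C@@H:9](Cl)[C:1](=O)[O:7]1`

One class holds both reactions shown: taken from left to right as drawn, either one is a [2+2] cycloaddition of a ketene with a carbonyl compound to a beta-lactone.

Notes to self. Common to the 3,5-difluorophenyl member and the 2-methoxyphenyl member: the ketene on the left-hand side, `O=[C:1]=[CH:9]Cl`, with C1 carrying the carbonyl oxygen and C9 carrying chlorine and hydrogen. Its partner on that side is an aldehyde with C4 double-bonded to O7: `[O:7]=[CH:4]c1cc(F)cc(F)c1` in the 3,5-difluorophenyl member, `COc1ccccc1[CH:4]=[O:7]` in the 2-methoxyphenyl member. The right-hand side of each is one molecule, a beta-lactone with a four-membered ring: `O=[C:1]1[O:7][C@H:4](c2cc(F)cc(F)c2)[C@@H:9]1Cl` and `COc1ccccc1[C@@H:4]1[O:7][C:1](=O)[C@@H:9]1Cl`. Going round that ring: C1, C9, C4, O7. Two bonds are there on the right-hand side and absent on the left: C9-C4 and C1-O7. The double bonds C9-C1 and C4-O7 are gone, and each drops to a single bond. The one changed group is the substituted phenyl group on C4: 3,5-difluorophenyl in one member, 2-methoxyphenyl in the other. On the left-hand side it sits directly on the aldehyde carbon, and on the right-hand side directly on the ring carbon, so on both sides it is on an atom whose bonds change. Further off, on the benzene ring, the methoxy group stands on a carbon next to the one bonded to C4, and each fluorine stands one ring carbon beyond that position.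

Right-hand side less left-hand side, taken between the separate, relaxed molecules of the two sides: that is either member's reaction energy; what is compared throughout is the reaction energy at B3LYP-D3(BJ)/def2-SVP in the gas phase; neither kind of energy has structures of its own: structures and harmonic frequencies are those of B3LYP-D3(BJ)/def2-SVP; which member has the lower, that is the more negative, reaction energy is said only for differences above 1.0 kcal/mol; zero-point correction means adding, for each molecule, the energy that its harmonic vibrations keep at absolute zero.

In electronic energy the reaction energy of the 3,5-difluorophenyl member is -33.3 kcal/mol and that of the 2-methoxyphenyl member -35.2 kcal/mol; the difference comes to 1.9 kcal/mol, and the lower value belongs to the 2-methoxyphenyl member.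

For the reaction energy in the zero-point-corrected energy the calculation returns -29.1 kcal/mol for the 3,5-difluorophenyl member and -31.0 kcal/mol for the 2-methoxyphenyl member; the difference comes to 1.9 kcal/mol, and the lower value belongs to the 2-methoxyphenyl member.

On paper, the 2-methoxyphenyl member's reaction forwards and the 3,5-difluorophenyl member's backwards add up to an exchange, whose energy is the 2-methoxyphenyl member's reaction energy less the 3,5-difluorophenyl member's.

As the kind of energy changes, the 3,5-difluorophenyl member's reaction energy shifts by +4.2 kcal/mol, the 2-methoxyphenyl member's by +4.2 kcal/mol; the difference is -1.9 kcal/mol both times: unchanged to the tenth.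

The count for this class covers 461 pairs built from 357 reactions: by size, reaction energies shift by 4.8 kcal/mol in the median and differences change by 0.2 kcal/mol; eight in ten differences change by no more than 0.4 kcal/mol; a lower member is named in electronic energy in 393 pairs; in the zero-point-corrected energy that member stays lower in 388, gives way in none, and the call is too close in 5; this pair is part of that count.

If a further pair from the class is to be judged, no correction is applied: the difference in electronic energy is taken over in the zero-point-corrected energy, and eight times out of ten that misses by 0.4 kcal/mol or less; the ranking is kept in 388 of 393 ranked pairs; the 0.2 kcal/mol of a difference compares with 4.8 kcal/mol for a reaction energy on its own: at least double; agreement between the two settings is counted; the accuracy of the harmonic treatment is a separate matter.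

The rule holds exactly here: the difference is the same to the tenth at both settings; the 2-methoxyphenyl member stays the lower member, in electronic energy and in the zero-point-corrected energy.

How often such an estimate holds was counted on some computed cases of the class; for further cases it may hold less often.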